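A: Both sides of this step carry the same groups on the same atoms, and a single drawing serves for each: `O=C(OC(C)C)N1CCC(CC1)COc1c[cH:1][c:3]([N:7]2[CH2:4][CH2:2][N:8]([CH2:5][CH2:6]2)S(=O)(C(C)C)=O)nc1`.

B: No bond forms or breaks: this is a piperazine ring moving out of its chair.

A: The moving part runs C6-C5-N8-C2-C4-N7, with N7 bonded back to C6 to shut the ring. N7 and N8 stand at opposite corners. C4 and C6 flank N7, while C2 and C5 flank N8. C2-C4 and C5-C6 are the ring's carbon-carbon bonds, and all of its carbons are methylene groups without substituents.

B: Energies and coordinates rest on OrbMol v2, a neural network potential.

A: Now the neighbours of the ring. N7 holds the pyridine through C3-N7, and C3 lies between C1 and the pyridine nitrogen.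

B: N8 holds a sulfonyl group, and its sulfur carries an isopropyl group. Across the pyridine from C3, an oxygen leads through a methylene group to a piperidine, whose nitrogen bears an isopropyl carbamate. That whole arm hangs off the pyridine, outside the moving ring.

A: The drawing leaves the shapes open. Which forms does the ring take at its minima, and how deep does it pucker along the way?

B: From the chair the ring goes over to a twist-boat. The total pucker of the ring moves from 0.54 Å through 0.55 Å at the top to 0.73 Å.

A: N8 has bonds to C2, C5 and the sulfonyl sulfur. What happens to the angles around it as the ring folds?

B: In the chair the sum of the three bond angles at N8 is about 350°, at the top 351°, in the twist-boat about 360°.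

A: And the pyridine on N7: does it sit still while the ring moves, and how does it lie at the top?

B: C3-N7 turns as well on the way. The tilt about C3-N7, counted from flat, measures about 0° at the top.

A: Which reference method stands behind these numbers?

B: The potential approximates ωB97M-V in def2-TZVPD.

A: Then the energies: how far up does the path climb from the chair, and where does it end?

B: The measure is gas-phase electronic energy, from the first minimum. The path crosses a saddle point 7.1 kcal/mol above the start. The path started from a single initial conformer.

A: The second minimum sits 2.7 kcal/mol above the first. From the twist-boat the ring faces a barrier of 4.4 kcal/mol for the way back.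

B: Other ways out of this chair, and the other chair, were not computed.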